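How far along its path does the saddle point of this loss of nitrogen lie, and does the step stand with the others of its class?

Let us begin at the reactant end of the path, where every bond is still as drawn. The molecule there is `Clc1cccc([C@@H:5]2[CH:4]=[CH:7][CH2:3][N:8]=[N:2]2)c1`. Walk round its ring, atom by atom: C5, C4, C7, C3, N8, N2, and back to C5. That makes a six-membered ring of four carbons and two nitrogens. It holds two double bonds, one between carbons at C4-C7 and one between the nitrogens at N8-N2. Each nitrogen is tied to one ring carbon by a single bond: N2 to C5, and N8 to C3.

Now take the whole step as drawn: `Clc1cccc([C@@H:5]2[CH:4]=[CH:7][CH2:3][N:8]=[N:2]2)c1>>Clc1cccc(/[CH:5]=[CH:4]\[CH:7]=[CH2:3])c1.[N:8]#[N:2]`.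

The step drawn here, read from left to right, is a retro-Diels-Alder loss of dinitrogen from a 3,6-dihydropyridazine to a diene.

Let us read that change bond by bond. Two bonds break, C5-N2 and C3-N8, and these are the two bonds that hold the nitrogens to the carbons. No bond forms between atoms that were apart in the ring. Everything else is a change of order. The four carbons stay joined as one open chain, C5, C4, C7, C3. Along that chain, C5-C4 rises to a double bond, C7-C3 rises to a double bond, and C4-C7 drops to a single bond. N8-N2 goes from the double bond of the ring to the triple bond of dinitrogen, `N#N`. The carbon chain leaves as the diene `C=C/C=C\c1cccc(Cl)c1`.

Next, look at what the reacting atoms carry. C5 bears one hydrogen and a benzene ring, and that benzene ring has its chlorine meta to the point of attachment. C5 is also the one stereocentre of the reactant. In the diene C5 is a doubly bonded carbon, still holding its benzene ring at one end of the chain. C3, at the other end, bears two hydrogens and becomes the methylene end of the diene. C4 and C7 bear one hydrogen each, and neither nitrogen bears any group. The aryl group is thus the single substituent of the ring, and it sits on C5, next to N2 and C4.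

A bond's progress is the share made of its change in Wiberg bond order from end to end of the path; the energies, electronic, in the gas phase, at B3LYP-D3(BJ)/def2-SVP, count from the minimum at the reactant end of the path.

8.6 kcal/mol is the barrier, -33.3 kcal/mol the reaction energy.

The saddle point in numbers: C5-N2 1.97 Å (bond order 0.50) and C3-N8 1.71 Å (bond order 0.67).

There the two breaking bonds have come 37% of their way on the mean; in its class, 274 steps computed alike, the median is 38% and eight of ten lie between 35% and 41%: this step lies inside that span.

These steps split at their median reaction energy, -31.5 kcal/mol: the more downhill half has its saddle points at a median of 38%, the other half at 39%: within a point of each other: in this class the two halves do not part; this step is of the more downhill half.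

Beside two other classes computed alike, from the most downhill on, each with its median reaction energy and the median of how far the bonds have come at its saddle points: this step's class, 274 steps: -31.5 kcal/mol, 38%; a four-electron ring opening of a 2H-oxete, 209 steps: -27.6 kcal/mol, 48%; a cheletropic loss of carbon monoxide from a cyclic ketone to a diene, 333 steps: +28.4 kcal/mol, 58%.

A next step of this step's class has 3 points to allow for around the class's median: eight of ten or more of its steps keep within that.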